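Let us start with what you can read off the drawing: `c1ccc(O[C:4](=[CH2:7])[CH2:8][N:1]=[N+:2]=[N-:3])cc1>>c1ccc(O[C:4]([CH2:7][N:3]=[N+:2]=[N-:1])=[CH2:8])cc1`. Take the left side. C4 carries an oxygen, and that oxygen carries a phenyl ring, giving you a phenoxy group right on the central carbon of a three-carbon unit. C4 is double-bonded to C7, a bare methylene end. Its other neighbour, C8, is a methylene carbon that holds the azide group through N1. That group runs N1, N2, N3, with the formal positive charge on N2 and the formal negative charge on N3.

Now the right side. The phenoxy group stays on C4, C8 has become the methylene end of the double bond, and C7 carries the azide group, attached through N3. The formal negative charge now stands on N1. Compare the two sides and you can name what must happen. N3-C7 forms. N1-C8 breaks. C4-C7 drops to a single bond, and C8-C4 rises to a double bond. N1-N2 and N2-N3 are drawn double on both sides. Notice also that C7 and N3 are the two ends of a six-atom chain: C7, C4, C8, N1, N2, N3.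

As drawn, from left to right, this step is a [3,3]-sigmatropic shift of an allylic azide (Winstein rearrangement). The molecules on the two sides of this step are the same, though atoms have changed places: the step is degenerate.

Let me fix two conventions for you before we walk along the path. For everything that comes, energies are given in electronic energy at B3LYP-D3(BJ)/def2-SVP in the gas phase and a barrier is counted from the minimum at the reactant end of the path, unless something else is named. When I speak of how far a bond has changed, the bond orders are of Wiberg's kind, in the IAO basis.

Where does the transition state lie? The transition state lies at 50% of the stretch of the path in which the bonds change. How far have the bond changes come at that point? Judged by how far the bond changes have come at the transition state, 48% on average (under 40% early, over 60% late), the transition state is central; the per cent of the stretch says where it lies on the way, which is another measure. Along the path the bonds change in one stage.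

Now put your finger on the two bonds that are drawn as forming and breaking. Look at N3-C7 and N1-C8 at the saddle: once 50% of the stretch of the path in which the bonds change lies behind, the electronic energy at B3LYP-D3(BJ)/def2-SVP in the gas phase has come to 25.6 kcal/mol above the minimum at the reactant end of the path; N3-C7 measures 2.06 Å (bond order 0.40), N1-C8 measures 2.02 Å (0.43).

How high is the barrier? The climb comes out as a 25.6 kcal/mol barrier above the minimum at the reactant end of the path, in electronic energy at B3LYP-D3(BJ)/def2-SVP in the gas phase. Right beside it stands a 28.3 kcal/mol barrier above the minimum at the reactant end of the path, in electronic energy at ωB97M-V/def2-TZVP//B3LYP-D3(BJ)/def2-SVP in the gas phase.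

Now go on along the path and keep your eyes on N3-C7 and N1-C8 once more. Once 97% of the stretch of the path in which the bonds change lies behind, the electronic energy at B3LYP-D3(BJ)/def2-SVP in the gas phase has come to 8.3 kcal/mol above the minimum at the reactant end of the path; N3-C7 measures 1.53 Å (bond order 0.88), N1-C8 measures 2.64 Å (0.05). At 97% of that stretch the path is not yet at its end: the energy there lies 9.7 kcal/mol above the minimum at the product end of the path. The calculation gives a -1.4 kcal/mol reaction energy between the minima at the two ends of the path, in electronic energy at B3LYP-D3(BJ)/def2-SVP in the gas phase.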